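Question: for the ring closure between `CC[N:5]=[N+:1]=[N-:3]` and `COC(=O)[C:2]#[C:9]C(F)(F)F`, how high is the barrier, and from where and by what method is it counted?

Start with the structures as drawn. In the azide, N5 bears the ethyl group, N1 is the central nitrogen with the formal positive charge, and N3 is the terminal nitrogen with the formal negative charge. In the alkyne, C2 bears the methyl ester group and C9 bears the trifluoromethyl group. N5-C2 forms and N3-C9 forms, which gives the product `CCn1nnc(C(F)(F)F)c1C(=O)OC`. In that product the ester group stands next to the nitrogen that carries the ethyl group.

The forecaster reasoned that both groups on the alkyne should pull its empty orbital down. It reasoned that donation from the azide would then ease the climb compared with a plain alkyne. The forecaster thought that the ester group beside the ethyl-bearing nitrogen would keep the climb from getting smaller still. For the reaction energy, the forecaster argued that trading two pi bonds for two sigma bonds in a newly made ring should release a great deal of energy.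

Now the energies need a convention: barriers are counted from the separated molecules; unless something else is named they are given in electronic energy, in the gas phase, at ωB97M-V/def2-TZVP//B3LYP-D3(BJ)/def2-SVP. For this saddle point the calculation finds an 11.6 kcal/mol barrier in electronic energy above the separated molecules at ωB97M-V/def2-TZVP//B3LYP-D3(BJ)/def2-SVP in the gas phase. The blind forecast of 15.0 kcal/mol for the barrier in electronic energy above the separated molecules at ωB97M-V/def2-TZVP//B3LYP-D3(BJ)/def2-SVP in the gas phase came out 3.4 kcal/mol too high. Across the whole step the computed result is a reaction energy in electronic energy between the separate, relaxed molecules of the two sides at ωB97M-V/def2-TZVP//B3LYP-D3(BJ)/def2-SVP in the gas phase that comes to -85.4 kcal/mol. On that quantity, the blind forecast of -56.0 kcal/mol for the reaction energy in electronic energy between the separate, relaxed molecules of the two sides at ωB97M-V/def2-TZVP//B3LYP-D3(BJ)/def2-SVP in the gas phase came out 29.4 kcal/mol too high.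

The starting point of the count comes next. The two partners can form a complex, and the same saddle point then shows an 18.2 kcal/mol barrier in electronic energy above the complex of the two partners at ωB97M-V/def2-TZVP//B3LYP-D3(BJ)/def2-SVP in the gas phase.

The level of theory is the next thing to vary, on unchanged geometries: with the saddle point and the minima on both sides kept as optimised at B3LYP-D3(BJ)/def2-SVP, the barrier in electronic energy above the separated molecules in the gas phase comes to 6.4 kcal/mol at B3LYP-D3(BJ)/def2-SVP, 6.1 kcal/mol at B3LYP-D3(BJ)/6-31G(d), 9.2 kcal/mol at M06-2X/6-31G(d), 10.0 kcal/mol at ωB97X-D/def2-SVP and 11.6 kcal/mol at ωB97M-V/def2-TZVP. Against the geometry's own level, in electronic energy in the gas phase, the change from B3LYP-D3(BJ)/def2-SVP to M06-2X/6-31G(d)//B3LYP-D3(BJ)/def2-SVP raises the barrier, counted from the separated molecules, by 2.8 kcal/mol. Likewise, in electronic energy in the gas phase, the change from B3LYP-D3(BJ)/def2-SVP to ωB97X-D/def2-SVP//B3LYP-D3(BJ)/def2-SVP raises the barrier, counted from the separated molecules, by 3.6 kcal/mol.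

The medium comes last. Going from the gas phase to a conductor-like polarizable continuum model of acetonitrile at B3LYP-D3(BJ)/def2-SVP, in electronic energy, raises the barrier, counted from the separated molecules, by 1.6 kcal/mol. With the other acetonitrile model, going from the gas phase to the SMD (solvation model based on density) continuum model of acetonitrile at B3LYP-D3(BJ)/def2-SVP, in electronic energy, moves the barrier, counted from the separated molecules, by 1.0 kcal/mol, which counts as about the same. For toluene, going from the gas phase to the SMD (solvation model based on density) continuum model of toluene at B3LYP-D3(BJ)/def2-SVP, in electronic energy, moves the barrier, counted from the separated molecules, by 0.4 kcal/mol, which counts as about the same.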